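`[O:9]=[CH2:8].C#[C:1][CH:3](NC)[NH2:5]`

C8-C1 and O9-H5 have to be made, and C1-C3 and H5-N5 have to be broken, in `[O:9]=[CH2:8].C#[C:1][CH:3](NC)[NH2:5]>>C#[C:1][CH2:8][OH:9].[H]/[N:5]=[CH:3]/NC`. In this step, as in every member of its class, a carbon-carbon bond forms, a hydrogen-oxygen bond forms, a carbon-carbon bond breaks, a hydrogen-nitrogen bond breaks, a carbon-nitrogen single bond becomes a double bond and a carbon-oxygen double bond becomes a single bond; the members are steps that start from two molecules, all from a public data set and recomputed here. The sorting looks at the changing bonds and at which of them share an atom, at nothing beyond in the molecules; the members hold up to 10 non-hydrogen atoms.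

What are the two starting molecules? One is formaldehyde, `[CH2:8]=[O:9]`, in which C8 bears two hydrogens and a double bond to O9. The other, `C#[C:1][CH:3]([NH2:5])NC`, is built on C3, a carbon that bears one hydrogen and three groups: the ethynyl group through C1, the amino group through N5, and a methylamino group whose nitrogen carries no label. H5 is one of the two hydrogens on N5. C1 is the inner carbon of the triple bond, and the terminal carbon beyond it bears one hydrogen.

Which atoms exchange partners? The ethynyl group goes from C3 to C8, and H5 goes from N5 to O9. C8-O9 drops to a single bond, and C3-N5 rises to a double bond. At the saddle point the reacting atoms C1, C3, N5, H5, O9 and C8 form a ring of six atoms.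

What is new in the products? One is propargyl alcohol, `C#[C:1][CH2:8][OH:9]`, where C8 is a methylene group between C1 and the hydroxyl oxygen O9. The other is an amidine, `[H]/[N:5]=[CH:3]/NC`, where C3 keeps its methylamino group and N5 bears one hydrogen.

Counted from the separated molecules: electronic energies, gas phase, geometries from B3LYP-D3(BJ)/def2-SVP throughout. +9.1 kcal/mol: by so much this step's barrier moves from B3LYP-D3(BJ)/def2-SVP, 23.2 kcal/mol, to ωB97M-V/def2-TZVP, 32.3 kcal/mol. Of its class 98 steps are computed alike: for them that move has a median of +10.1 kcal/mol, and eight of ten lie between +8.2 kcal/mol and +12.1 kcal/mol: this step lies inside that span. The rule to carry over to a next step of this class computed alike: barrier at B3LYP-D3(BJ)/def2-SVP plus the class's median gives the barrier at ωB97M-V/def2-TZVP, within 2.0 kcal/mol for eight of ten or more of the steps counted. Taken as it is, this step's barrier at B3LYP-D3(BJ)/def2-SVP misses the one at ωB97M-V/def2-TZVP by 9.1 kcal/mol; once the median is added the distance is 1.0 kcal/mol (the sum: 33.3 kcal/mol): within the allowance. This step is itself among the 98 steps counted.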